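Notes on this step, groups first, read from `CC[C:9](C)=[N+:5]=[N-:7].C[C:4]#[C:6]c1ccccn1>>CC[C@:9]1(C)[N:5]=[N:7][C:4](C)=[C:6]1c1ccccn1`. C9 carries an ethyl group and a methyl group and is doubly bonded to N5, which bears the formal plus charge. N5 is doubly bonded to N7, the terminal nitrogen, which bears the formal minus charge. In the other molecule, C4 carries a methyl group and C6 carries a pyridyl ring, attached through the ring carbon next to the ring nitrogen. C4 and C6 are triply bonded.

As drawn, from left to right, this step is a 1,3-dipolar cycloaddition of a diazo compound to an alkyne.

Two bonds form, C9-C6 and N7-C4. The drawing thus pairs the carbon with the ethyl and methyl groups with the pyridyl-bearing C6, and the terminal nitrogen with the methyl-bearing C4. C9-N5 drops to a single bond. C4 and C6 are doubly bonded on the right-hand side, and that side carries no formal charges. C9 there holds four different groups: ethyl, methyl, N5 and C6. The pyridyl ring stays on C6 and the methyl group stays on C4.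

At the saddle point of this step the reacting atoms form a ring of five atoms. That saddle point and the minima on both sides were optimised at B3LYP-D3(BJ)/def2-SVP in gas phase. Every other level in these notes is a single point on those geometries. What is open: how high is the barrier at the geometry's own level, which way does each other level shift it, and by how many kcal/mol? For the energies, what follows is electronic energy at B3LYP-D3(BJ)/def2-SVP in the gas phase, with each barrier counted from the separated molecules, wherever nothing else is named.

Shifts come ahead of the barriers in these notes, one level at a time. Start here: with B3LYP-D3(BJ)/def2-SVP as the reference, M06-2X/6-31G(d)//B3LYP-D3(BJ)/def2-SVP gives a barrier, counted from the separated molecules, that is 2.7 kcal/mol higher, in electronic energy in the gas phase. On to the other basis set under that name: with B3LYP-D3(BJ)/def2-SVP as the reference, M06-2X/def2-TZVP//B3LYP-D3(BJ)/def2-SVP gives a barrier, counted from the separated molecules, that is 6.2 kcal/mol higher, in electronic energy in the gas phase. A new name now: with B3LYP-D3(BJ)/def2-SVP as the reference, PBE0-D3(BJ)/def2-SVP//B3LYP-D3(BJ)/def2-SVP moves the barrier, counted from the separated molecules, by no more than 0.4 kcal/mol, in electronic energy in the gas phase: the two values count as about the same. And the last name: with B3LYP-D3(BJ)/def2-SVP as the reference, ωB97X-D/6-311+G(d,p)//B3LYP-D3(BJ)/def2-SVP gives a barrier, counted from the separated molecules, that is 3.9 kcal/mol higher, in electronic energy in the gas phase.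

With the shifts noted, how high does the barrier stand at each level, taken in that same order? For this saddle point, the barrier in electronic energy above the separated molecules in the gas phase, always with the saddle point and the minima on both sides as optimised at B3LYP-D3(BJ)/def2-SVP, comes to 6.0 kcal/mol at B3LYP-D3(BJ)/def2-SVP, 8.7 kcal/mol at M06-2X/6-31G(d), 12.2 kcal/mol at M06-2X/def2-TZVP, 5.6 kcal/mol at PBE0-D3(BJ)/def2-SVP and 9.9 kcal/mol at ωB97X-D/6-311+G(d,p).

Now the other end of the path, product against reactants, in the same order of levels. The geometry's own level has a -60.0 kcal/mol reaction energy in electronic energy between the separate, relaxed molecules of the two sides at B3LYP-D3(BJ)/def2-SVP in the gas phase. Next comes a -64.8 kcal/mol reaction energy in electronic energy between the separate, relaxed molecules of the two sides at M06-2X/6-31G(d)//B3LYP-D3(BJ)/def2-SVP in the gas phase. Then there is a -56.8 kcal/mol reaction energy in electronic energy between the separate, relaxed molecules of the two sides at M06-2X/def2-TZVP//B3LYP-D3(BJ)/def2-SVP in the gas phase. After that stands a -68.1 kcal/mol reaction energy in electronic energy between the separate, relaxed molecules of the two sides at PBE0-D3(BJ)/def2-SVP//B3LYP-D3(BJ)/def2-SVP in the gas phase. The row closes with a -63.2 kcal/mol reaction energy in electronic energy between the separate, relaxed molecules of the two sides at ωB97X-D/6-311+G(d,p)//B3LYP-D3(BJ)/def2-SVP in the gas phase.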